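`CCC[C:3]#[N+:10][CH-:5][C:4]1=[C:2]([CH3:1])CCC1>>CCC/[CH:3]=[N:10]/[CH:5]=[C:4]1/CCC[C:2]1=[CH2:1]`

`Fc1c(F)c(F)c([C:3]#[N+:10][CH-:5][C:4]2=[C:2]([CH3:1])CCC2)c(F)c1F>>Fc1c(F)c(F)c(/[CH:3]=[N:10]/[CH:5]=[C:4]2/CCC[C:2]2=[CH2:1])c(F)c1F`

As drawn, from left to right, either reaction is a [1,6] shift of hydrogen from a methyl group, cis to the dipole on the far carbon of the vinyl group, to the nitrile carbon of a C-vinyl nitrile ylide, giving a 2-azatriene.

The single change between the two structures is the group on C3: a propyl group in the propyl member, a pentafluorophenyl group in the pentafluorophenyl member. Every other atom of the two reactants is the same. The propyl group is an unbranched chain of three carbon atoms, joined to C3 through its terminal carbon; the pentafluorophenyl group is a benzene ring joined to C3 through one ring carbon, with fluorine on each of the other five. Each reactant holds a five-membered carbon ring. In both members, C3 is triply bonded to N10, and N10 is bonded to C5, which bears one hydrogen and is joined to the ring atom C4. N10 carries a formal positive charge and C5 a formal negative charge. C4 is doubly bonded to its ring neighbour C2, and C2 carries the methyl carbon C1, which holds H1. In both members H1-C3 forms and H1-C1 breaks. C1-C2 rises to a double bond, C4-C5 rises to a double bond, and C2-C4 drops to a single bond. The varied group stands directly on C3, an atom that gains a bond to the former H1. Each product is neutral as drawn: C3 bears the former H1 and the varied group and is doubly bonded to N10, N10 is bonded to C5, C5 is doubly bonded to C4, and the ring carries C1 as a methylene end on C2.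

A gap is called only where it is larger than 1.0 kcal/mol; each structure is the one optimised in the gas phase, with the solvent model added by a single-point calculation; all barriers here are electronic energies from one level, B3LYP-D3(BJ)/def2-SVP; either member's barrier starts from the reactant at its lowest located minimum. The barriers in the gas phase are 14.1 kcal/mol for the propyl member and 15.2 kcal/mol for the pentafluorophenyl member; the propyl member's is the lower by 1.1 kcal/mol. The propyl member comes to a barrier of 14.7 kcal/mol in a conductor-like polarizable continuum model of toluene, the pentafluorophenyl member to one of 15.7 kcal/mol: 1.0 kcal/mol apart, and so too close to call. The propyl member's barrier moves by +0.6 kcal/mol from the gas phase to the conductor-like model of toluene, the pentafluorophenyl member's by +0.5 kcal/mol: the gap (the pentafluorophenyl member's barrier less the propyl member's) goes from +1.1 kcal/mol to +1.0 kcal/mol and so moves by 0.1 kcal/mol. Over 123 counted pairs, made of 113 reactions of this class, 0.6 kcal/mol is the median size of a barrier's move and 0.1 kcal/mol that of a gap's; eight of ten gaps move by 0.3 kcal/mol or less; of the 40 pairs whose gap is called in the gas phase, the order in the conductor-like model of toluene is the same in 35, the reverse in none and too close to call in 5; the class's count takes in this pair too. Should a further pair of this class come up, what the gap is in the gas phase serves as the estimate in the conductor-like model of toluene, and eight of ten stay within 0.3 kcal/mol of that; the barriers themselves move at least twice as far: 0.6 kcal/mol in the median against 0.1 kcal/mol; how true the continuum model is lies outside these numbers. Worked on this pair: a move of 0.1 kcal/mol, within the allowance of 0.3 kcal/mol; the propyl member has the lower barrier in the gas phase; in the conductor-like model of toluene the two are too close to call.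

How often such an estimate holds was counted on some computed cases of the class; for further cases it may hold less often.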